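`CO/[CH:1]=[CH:10]\C.C[C:2](=[O:7])[O:8][OH:6]`

What does the drawing actually commit us to? C1 carries a methoxy group and C10 a methyl group, and a double bond joins these two carbons in `C/C=C\OC`. The other molecule, `C[C:2](=[O:7])[O:8][OH:6]`, is a chain: a methyl group on the carbonyl carbon C2, the carbonyl oxygen O7 on C2, then O8, then O6, and H6 on O6. The reaction as drawn is `CO/[CH:1]=[CH:10]\C.C[C:2](=[O:7])[O:8][OH:6]>>CO[C@@H:1]1[C@H:10](C)[O:6]1.C[C:2]([OH:7])=[O:8]`. The step drawn here, read from left to right, is an epoxidation of an alkene by a peracid (the Prilezhaev reaction).

Read off the two sides, C10-O6, C1-O6 and H6-O7 form, while O6-H6 and O6-O8 break. Three bonds form and two break. C10-C1 drops to a single bond, C2-O7 drops to a single bond, and O8-C2 rises to a double bond. The product side holds a three-membered ring. On heights and sequence the drawing is silent, so the calculation has to speak. Unless something else is named, an energy here is an electronic energy at B3LYP-D3(BJ)/def2-SVP in the gas phase, and a barrier is counted from the complex of the two partners. By bond order is meant the Wiberg bond order in the IAO basis, by charge the IAO charge.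

Start at O6, the atom shared by four of the bonds that form or break. How far from it do C10 and C1 stand, and does H6 still sit on it? In the calculation, at 4% of the stretch of the path in which the bonds change the electronic energy at B3LYP-D3(BJ)/def2-SVP in the gas phase is 8.5 kcal/mol above the complex of the two partners, with C10-O6 at 2.36 Å (bond order 0.08), C1-O6 at 2.51 Å (0.06), H6-O7 at 1.78 Å (0.09), O6-H6 at 0.99 Å (0.76), O6-O8 at 1.55 Å (0.84).

Where, then, does the transition state lie? The transition state comes at 27% of the stretch of the path in which the bonds change. Judged by how far the bond changes have come, the transition state is early. How high does it stand? The climb comes out as a barrier of 13.1 kcal/mol in electronic energy above the complex of the two partners at B3LYP-D3(BJ)/def2-SVP in the gas phase. Beside it stands a barrier of 23.3 kcal/mol in electronic energy above the complex of the two partners at ωB97M-V/def2-TZVP//B3LYP-D3(BJ)/def2-SVP in the gas phase.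

Now test the bonds at O6 one pair at a time. Do the two ring bonds C10-O6 and C1-O6 move in step? Along the path C10-O6 changes before C1-O6. Does O6-O8 change at the same moment as C1-O6? Along the path O6-O8 changes before C1-O6. Can the same be said of that pair at the transition state itself? O6-O8 is further along than C1-O6 at the transition state.

What of H6, the atom handed from O6 to O7? Do O6-H6 and H6-O7 go one after the other, or as a pair? Along the path H6-O7 and O6-H6 change together. And how does H6-O7 stand against O6-O8? Along the path O6-O8 changes before H6-O7. Along the path the bonds change in one stage.

Where have C1-O6 and H6 got to near the close of the stretch? On the computed path, at 99% of the stretch of the path in which the bonds change the electronic energy at B3LYP-D3(BJ)/def2-SVP in the gas phase is 35.8 kcal/mol below the complex of the two partners, with C10-O6 at 1.41 Å (bond order 0.94), C1-O6 at 1.72 Å (0.71), H6-O7 at 1.00 Å (0.70), O6-H6 at 1.61 Å (0.16), O6-O8 at 2.45 Å (0.01). The point at 99% of that stretch is not the path's end: its energy stands 22.9 kcal/mol above the minimum at the product end of the path. The step as a whole comes to a reaction energy of -58.7 kcal/mol in electronic energy between the minima at the two ends of the path at B3LYP-D3(BJ)/def2-SVP in the gas phase.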